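Groups around the reacting atoms in `NC1[CH2:3][CH:2]1[OH:6].[H]/[N:7]=[CH:5]\C>>C[CH:5]([NH2:7])[CH2:3]C(N)[CH:2]=[O:6]`: on the left, C2 carries the hydroxyl group O6-H6 and one hydrogen, and C3 is a plain methylene. C2 and C3 are neighbours in a three-membered carbon ring. The third ring carbon, which has no label, carries an amino group and one hydrogen, so that amino group sits next to both C2 and C3. The partner is a small imine: C5 carries a methyl group and one hydrogen, and N7 carries one hydrogen and is double-bonded to C5. Neither molecule has a formal charge.

The steps of its class are taken from two public data sets and computed anew: those in which the same pattern of bonds between the same elements forms, breaks and changes in order.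

Now the step itself. C5-C3 forms, joining the imine carbon to the methylene carbon of the ring. C3-C2 breaks, so the three-membered ring is gone, and the carbon chain runs from C3 through the amino-bearing carbon to C2. O6-H6 breaks and N7-H6 forms: H6 passes from the hydroxyl oxygen to the imine nitrogen. C2-O6 rises to a double bond, and C5-N7 drops to a single bond. All six changes belong to the same step, and at the saddle point the reacting atoms form a ring of six atoms, in the order C5, C3, C2, O6, H6, N7. The product is an open chain: C2 is an aldehyde carbon, and C5 bears the methyl group, one hydrogen, an amino group built on N7, and the new link to C3.

On geometries from B3LYP-D3(BJ)/def2-SVP throughout: electronic energies in the gas phase, with barriers from the separated molecules. This step's barrier is 32.2 kcal/mol at M06-2X/def2-TZVP and 31.5 kcal/mol at ωB97M-V/def2-TZVP: it moves by -0.7 kcal/mol. Its class, 130 steps computed alike, has a median of +0.6 kcal/mol for that change, with eight of ten from -0.6 kcal/mol to +1.4 kcal/mol: this step lies under the lower end of that span. A next step of this class computed alike: its barrier at M06-2X/def2-TZVP plus the class's median, give or take 1.2 kcal/mol, is what to expect at ωB97M-V/def2-TZVP: it held in eight of ten or more of these steps. This step's own sum, 32.8 kcal/mol, misses its barrier at ωB97M-V/def2-TZVP by 1.3 kcal/mol: more than the allowance; taken as it is, the barrier at M06-2X/def2-TZVP misses that at ωB97M-V/def2-TZVP by 0.7 kcal/mol; this step is itself among the 130 steps counted.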